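Start with the azide `[N-:4]=[N+:3]=[N:1]c1ccc(Cl)cc1` and the alkene `[CH2:8]=[C:2](C)NC(C)=O`, and look at what sits on the atoms that react. N1 carries the chlorophenyl ring. C8 is a bare methylene end. C2 carries a methyl group and the acetamido group, with the amide nitrogen bonded straight to C2. Here is the reaction as drawn: `Clc1ccc([N:1]=[N+:3]=[N-:4])cc1.CC(=O)N[C:2](C)=[CH2:8]>>CC(=O)N[C@@:2]1(C)[N:4]=[N:3][N:1](c2ccc(Cl)cc2)[CH2:8]1`. You can read off that N1-C8 forms and N4-C2 forms, and that a five-membered ring closes. C8-C2 drops to a single bond, and so does N1-N3.

Now make the one change. Replace the acetamido group by the acetyl group, and you have the alkene `[CH2:8]=[C:2](C)C(C)=O`. Where does the change sit? It sits on C2, an atom that gains a bond, and C2 now carries a carbonyl carbon. The azide, the methyl group and C8 stay as they were.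

What could you say from the structures alone? The forecaster reasoned that N1 was the nucleophilic end of the azide and N4 its electrophilic end. It expected the acetyl group to lower the vacant orbital of the alkene and to leave C8 electron-poor, a match for N1. The forecaster judged the acetamido member mismatched: a nitrogen lone pair should make C8 the nucleophilic site and C2 the electrophilic one. The forecaster concluded that the acetyl member would have the lower barrier, and it guessed a size for the gap.

Here the level is ωB97M-V/def2-TZVP//B3LYP-D3(BJ)/def2-SVP in the gas phase, energies are told in electronic energy and a barrier is measured from the complex of the two partners, save where something else is named. Take the order of the two barriers first: the blind forecast that the acetyl member would have the lower barrier holds: the barrier in electronic energy above the complex of the two partners at ωB97M-V/def2-TZVP//B3LYP-D3(BJ)/def2-SVP in the gas phase for the acetamido member, 27.1 kcal/mol, is higher than that for the acetyl member, 22.4 kcal/mol. The size of the gap comes next: the blind forecast of 5.0 kcal/mol for the gap by which the acetyl member would lie below the other, both barriers taken in electronic energy above the complex of the two partners at ωB97M-V/def2-TZVP//B3LYP-D3(BJ)/def2-SVP in the gas phase, came out 0.3 kcal/mol too large, which counts as a hit. Going from the acetyl group to the acetamido group on C2, the barrier in electronic energy above the complex of the two partners at ωB97M-V/def2-TZVP//B3LYP-D3(BJ)/def2-SVP in the gas phase of the acetamido member lies 4.7 kcal/mol above that of the acetyl member.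

What do you find at each transition state? The group sits on C2. The next bond to ask about is N4-C2. N4-C2 at the transition state of the acetamido member, 2.17 Å, is shorter than that bond at the transition state of the acetyl member, 2.24 Å.

Now set the two forming bonds against each other within each member. N1-C8 at the transition state of the acetamido member, 2.11 Å, is shorter than N4-C2, 2.17 Å. N1-C8 at the transition state of the acetyl member, 2.08 Å, is shorter than N4-C2, 2.24 Å.

A word on bond orders before you go on: the bond orders are of Wiberg's kind, in the IAO basis, at B3LYP-D3(BJ)/def2-SVP. How far have the two forming bonds come? The mean share of their change in bond order that the two forming bonds have made at the transition state of the acetyl member, 34%, and that at the transition state of the acetamido member, 35%, are about the same. Where does that put the transition state on the path? The transition state is early in both members. How evenly do the two bonds change? The synchronicity at the transition state of the acetyl member, 0.90, is smaller than that at the transition state of the acetamido member, 0.98.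

And where does the step end? The reaction energy in electronic energy between the minima at the two ends of the path at ωB97M-V/def2-TZVP//B3LYP-D3(BJ)/def2-SVP in the gas phase for the acetyl member, -25.7 kcal/mol, and that for the acetamido member, -25.0 kcal/mol, are about the same.

Does the N4-C2 distance at the transition state go along with the barrier in this pair?

In this pair the lower barrier in electronic energy above the complex of the two partners at ωB97M-V/def2-TZVP//B3LYP-D3(BJ)/def2-SVP in the gas phase goes with the longer N4-C2 distance at the transition state.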